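`O=[C:7]=[CH:2]F.C1COC(C[CH:1]=[O:8])O1>>O=[C:7]1[C@@H:2](F)[C@@H:1](CC2OCCO2)[O:8]1`

`O=[C:7]=[CH:2]Br.C1COC(C[CH:1]=[O:8])O1>>O=[C:7]1[C@@H:2](Br)[C@@H:1](CC2OCCO2)[O:8]1`

Read from left to right, both reactions drawn here are of one class: each is a [2+2] cycloaddition of a ketene with a carbonyl compound to a beta-lactone.

The fluoro member and the bromo member share one aldehyde, `C1COC(C[CH:1]=[O:8])O1`, whose carbonyl carbon C1 is doubly bonded to O8. The rest of this molecule is a methylene group that ends on a five-membered ring with two oxygen atoms, a cyclic acetal. That ring takes no part in the bond changes as drawn. The other partner is a ketene in each case: `O=[C:7]=[CH:2]F` in the fluoro member and `O=[C:7]=[CH:2]Br` in the bromo member. In both ketenes, C7 carries the ketene oxygen and a double bond to C2, and C2 carries one hydrogen. Two bonds form: C2-C1, between the ketene carbon C2 and the aldehyde carbon, and C7-O8, between the ketene carbon C7 and the aldehyde oxygen. No bond breaks as drawn; C2-C7 drops to a single bond, and C1-O8 drops to a single bond. The one group changed is the halogen on C2, fluorine in the fluoro member and bromine in the bromo member, and it stands directly on an atom that gains a bond. The products are `O=[C:7]1[C@@H:2](F)[C@@H:1](CC2OCCO2)[O:8]1` from the fluoro member and `O=[C:7]1[C@@H:2](Br)[C@@H:1](CC2OCCO2)[O:8]1` from the bromo member. Each contains a four-membered ring. That ring runs through C2, C1, O8 and C7, and C7 keeps its carbonyl oxygen.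

No lower barrier is named where the two lie within 1.0 kcal/mol; the two barriers have one kind of zero: the separated molecules; the energies at both levels rest on the geometries optimised at B3LYP-D3(BJ)/def2-SVP; every barrier below is an electronic energy in the gas phase.

The fluoro member's barrier stands at 8.6 kcal/mol and the bromo member's at 15.3 kcal/mol at B3LYP-D3(BJ)/def2-SVP: the two lie 6.7 kcal/mol apart, and the fluoro member has the lower barrier.

At B3LYP-D3(BJ)/def2-TZVP, the fluoro member has a barrier of 12.0 kcal/mol and the bromo member one of 18.2 kcal/mol; the fluoro member's is the lower by 6.2 kcal/mol.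

Between B3LYP-D3(BJ)/def2-SVP and B3LYP-D3(BJ)/def2-TZVP the two barriers move by +3.4 kcal/mol (the fluoro member) and +2.9 kcal/mol (the bromo member); the gap between the two, counted as the bromo member's barrier less the fluoro member's, changes from +6.7 kcal/mol to +6.2 kcal/mol, by 0.5 kcal/mol.

With 461 pairs of 357 reactions of this class counted, the median size of a barrier's move is 2.8 kcal/mol, that of a gap's move 0.4 kcal/mol; 0.8 kcal/mol or less holds for eight of ten gaps; the order that is called at B3LYP-D3(BJ)/def2-SVP, in 338 pairs, stands at B3LYP-D3(BJ)/def2-TZVP in 323, is turned round in none and is too close to call in 15; this pair is among those counted.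

As for a further pair of this class, take the gap at B3LYP-D3(BJ)/def2-SVP as the estimate of the gap at B3LYP-D3(BJ)/def2-TZVP, usually to within 0.8 kcal/mol; a single barrier is another matter: its median move, 2.8 kcal/mol, is at least twice the gap's, 0.4 kcal/mol; how true either level is lies outside these numbers.

With 0.5 kcal/mol, the move of this pair's gap lies within the 0.8 kcal/mol that eight of ten keep; and the order stands: the lower barrier is the fluoro member's at B3LYP-D3(BJ)/def2-SVP and at B3LYP-D3(BJ)/def2-TZVP.

How often such an estimate holds was counted on some computed cases of the class; for further cases it may hold less often.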